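How high is the barrier of the step `COC(=O)C[C@:8]12[N:5]=[N:7][C@H:6]([N:10]=[N:11]1)[CH:3]=[C:2]2C>>COC(=O)C[c:8]1[n:5][n:7][cH:6][cH:3][c:2]1C.[N:10]#[N:11]`, and how does that number vary with the kind of energy quoted?

Two bonds have to break, C8-N11 and N10-C6, and none is drawn as forming. The atoms C8 and C6 are the bridgeheads of the reactant, joined by three bridges of two atoms each: N5=N7, N11=N10 and C2=C3. C8 also carries the side chain with the ester group, C2 carries a methyl group, and C6 and C3 each carry a hydrogen. Once both bonds are gone, N10 and N11 leave as dinitrogen, and the atoms C8, N5, N7, C6, C3 and C2 remain as a six-membered ring. In that ring C8-N5, C8-C2, C6-N7 and C6-C3 gain double-bond character, and in the departing dinitrogen N10-N11 goes from a double to a triple bond. As drawn, from left to right, this step is a retro-Diels-Alder loss of dinitrogen from the bicyclic adduct of an azine and an alkyne.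

Three questions are open. How high is the saddle point above the bicyclic reactant? How far does that height move from one kind of energy to the next? And where does the step end?

Unless the sentence names something else, read every energy as electronic energy at ωB97M-V/def2-TZVP on geometries from B3LYP-D3(BJ)/def2-SVP in the gas phase and every barrier as measured from the reactant at its lowest located minimum. The calculation gives the step a 1.9 kcal/mol barrier at ωB97M-V/def2-TZVP//B3LYP-D3(BJ)/def2-SVP in the gas phase, in electronic energy, above the reactant at its lowest located minimum.

The zero-point term enters next and leaves a 1.1 kcal/mol barrier at ωB97M-V/def2-TZVP//B3LYP-D3(BJ)/def2-SVP in the gas phase, in electronic energy with zero-point energy, above the reactant at its lowest located minimum. The enthalpy comes as a 1.0 kcal/mol barrier at ωB97M-V/def2-TZVP//B3LYP-D3(BJ)/def2-SVP in the gas phase, in enthalpy, above the reactant at its lowest located minimum. Free energy then appears as a 1.2 kcal/mol barrier at ωB97M-V/def2-TZVP//B3LYP-D3(BJ)/def2-SVP in the gas phase, in free energy (harmonic, 1 atm), above the reactant at its lowest located minimum.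

The treatment of low modes after Grimme gives each vibration an entropy between that of a harmonic oscillator and that of a free rotor, closer to the rotor the softer the vibration, and it keeps zero-point energy and enthalpy harmonic. With it the step has a 1.2 kcal/mol barrier at ωB97M-V/def2-TZVP//B3LYP-D3(BJ)/def2-SVP in the gas phase, in free energy (low modes after Grimme, 1 atm), above the reactant at its lowest located minimum.

The standard state remains. Changing it gives a 1.2 kcal/mol barrier at ωB97M-V/def2-TZVP//B3LYP-D3(BJ)/def2-SVP in the gas phase, in free energy (harmonic, 1 M), above the reactant at its lowest located minimum. The low-mode treatment on that standard state gives a 1.2 kcal/mol barrier at ωB97M-V/def2-TZVP//B3LYP-D3(BJ)/def2-SVP in the gas phase, in free energy (low modes after Grimme, 1 M), above the reactant at its lowest located minimum.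

The path ends with a reaction energy of -63.0 kcal/mol at B3LYP-D3(BJ)/def2-SVP in the gas phase, in electronic energy, between the minima at the two ends of the path. The same path carries a reaction energy of -64.7 kcal/mol at ωB97M-V/def2-TZVP//B3LYP-D3(BJ)/def2-SVP in the gas phase, in electronic energy, between the minima at the two ends of the path.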